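Take the structures first: `O=c1o[cH:4][cH:1][cH:9][c:3]1Cl.O=[N+]([O-])c1ccc([C:5]#[CH:8])cc1>>O=C1O[C@@H:4]2[CH:1]=[CH:9][C@@:3]1(Cl)[C:5](c1ccc([N+](=O)[O-])cc1)=[CH:8]2`. In the ring of the first reactant, C3 carries the chlorine and stands next to the ring carbonyl carbon, while C4 is bonded to the ring oxygen. In the second reactant, C5 carries a phenyl ring with a nitro group in the para position, and C8 carries a hydrogen. The step drawn here, read from left to right, is a Diels-Alder reaction of a 2-pyrone with an alkyne. Two bonds form, C3-C5 and C4-C8. What has to be known is how high the saddle point of this step stands. Can one number say that? What does each kind of energy make of it, what does each level of theory make of it, and what does a continuum solvent change?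

A barrier needs its terms named: what follows is electronic energy at ωB97M-V/def2-TZVP on geometries from B3LYP-D3(BJ)/def2-SVP in the gas phase wherever nothing else is named, with each barrier counted from the separated molecules. On those terms, the step has a barrier of 20.6 kcal/mol in electronic energy above the separated molecules at ωB97M-V/def2-TZVP//B3LYP-D3(BJ)/def2-SVP in the gas phase.

Is bare electronic energy enough? With zero-point energy included, the step has a barrier of 21.1 kcal/mol in electronic energy with zero-point energy above the separated molecules at ωB97M-V/def2-TZVP//B3LYP-D3(BJ)/def2-SVP in the gas phase. The enthalpy of activation is the enthalpy difference between the saddle point and the separated molecules, with zero-point and thermal terms included on both sides. For this step the calculation arrives at a barrier of 20.8 kcal/mol in enthalpy above the separated molecules at ωB97M-V/def2-TZVP//B3LYP-D3(BJ)/def2-SVP in the gas phase.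

Free energy is the next demand. In the harmonic treatment, the step has a barrier of 34.1 kcal/mol in free energy (harmonic, 1 atm) above the separated molecules at ωB97M-V/def2-TZVP//B3LYP-D3(BJ)/def2-SVP in the gas phase. Does the treatment of the low modes count? Under Grimme's scheme, the step has a barrier of 35.2 kcal/mol in free energy (low modes after Grimme, 1 atm) above the separated molecules at ωB97M-V/def2-TZVP//B3LYP-D3(BJ)/def2-SVP in the gas phase. And the standard state? Changed under Grimme's scheme, it gives a barrier of 33.3 kcal/mol in free energy (low modes after Grimme, 1 M) above the separated molecules at ωB97M-V/def2-TZVP//B3LYP-D3(BJ)/def2-SVP in the gas phase.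

Do these figures depend on the functional? Keep the geometries and change the level: on the geometries optimised at B3LYP-D3(BJ)/def2-SVP, the saddle point's and those of the minima on both sides, the barrier in electronic energy above the separated molecules in the gas phase comes to 12.3 kcal/mol at B3LYP-D3(BJ)/def2-SVP, 17.9 kcal/mol at M06-2X/6-311+G(d,p), 17.2 kcal/mol at M06-2X/6-31G(d), 22.1 kcal/mol at ωB97X-D/def2-TZVP and 20.6 kcal/mol at ωB97M-V/def2-TZVP. Set against the geometry's own level, in electronic energy in the gas phase, the change from B3LYP-D3(BJ)/def2-SVP to M06-2X/6-311+G(d,p)//B3LYP-D3(BJ)/def2-SVP raises the barrier, counted from the separated molecules, by 5.6 kcal/mol. Then, in electronic energy in the gas phase, the change from B3LYP-D3(BJ)/def2-SVP to ωB97X-D/def2-TZVP//B3LYP-D3(BJ)/def2-SVP raises the barrier, counted from the separated molecules, by 9.8 kcal/mol.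

What remains is the continuum solvent. For one solvent, going from the gas phase to the SMD (solvation model based on density) continuum model of acetonitrile at B3LYP-D3(BJ)/def2-SVP, in electronic energy, moves the barrier, counted from the separated molecules, by 0.0 kcal/mol, which counts as about the same. For the other, going from the gas phase to the SMD (solvation model based on density) continuum model of toluene at B3LYP-D3(BJ)/def2-SVP, in electronic energy, moves the barrier, counted from the separated molecules, by 0.4 kcal/mol, which counts as about the same.

Where does the step lead? It ends at `O=C1O[C@@H]2C=C[C@@]1(Cl)C(c1ccc([N+](=O)[O-])cc1)=C2`. The path shows a -24.7 kcal/mol reaction energy in electronic energy between the minima at the two ends of the path at B3LYP-D3(BJ)/def2-SVP in the gas phase. The step has a -29.8 kcal/mol reaction energy in electronic energy between the minima at the two ends of the path at ωB97M-V/def2-TZVP//B3LYP-D3(BJ)/def2-SVP in the gas phase.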